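`[N-:6]=[N+:5]=[O:7].COC(=O)C[C:3]#[CH:1]`

On the alkyne, the inner carbon C3 carries a methylene group, which in turn carries the carbonyl carbon of a methyl ester, and the terminal carbon C1 carries a hydrogen. The other molecule is an unbranched chain of three atoms, with O7 and N6 at its ends and N5 in the middle. The reaction as drawn is `[N-:6]=[N+:5]=[O:7].COC(=O)C[C:3]#[CH:1]>>COC(=O)C[c:3]1[o:7][n:5][n:6][cH:1]1`. As drawn, from left to right, this step is a 1,3-dipolar cycloaddition of nitrous oxide to an alkyne. In the chain, N5 bears a formal positive charge, N6 bears a formal negative charge, and O7 is formally neutral. Two bonds form, each joining one end of the chain to one alkyne carbon: O7-C3 at the carbon with the methylene group, and N6-C1 at the carbon with the hydrogen. O7-N5, drawn double in the reactant, drops to a single bond. C3-C1, a triple bond in the alkyne, is a ring bond in the product. That product is a neutral five-membered ring whose atoms run C3, O7, N5, N6, C1, and the two formal charges of the chain are gone from it. A solvent model enters by single points alone, on the geometries optimised in the gas phase; every barrier is taken from the separated molecules; barriers are told in electronic energy, at B3LYP-D3(BJ)/def2-SVP. For this step a barrier of 22.6 kcal/mol in the gas phase stands beside one of 25.0 kcal/mol in a conductor-like polarizable continuum model of acetonitrile, a shift of +2.4 kcal/mol with the change of medium. Taking the 99 counted steps of the class together, the median shift of the barrier is +1.7 kcal/mol; eight of ten lie between +1.3 kcal/mol and +2.3 kcal/mol; this step is one of the counted; it lies above that span. Should a further step of the class come up, the class's rule gives that step's barrier in the conductor-like model of acetonitrile as the one in the gas phase plus 1.7 kcal/mol; the margin that goes with the estimate is 0.6 kcal/mol (so far does the span reach from its median); the margin speaks of the shift alone and leaves open whether the continuum model is right. Carried out on this step, the rule gives 22.6 kcal/mol plus 1.7 kcal/mol, that is 24.3 kcal/mol, beside 25.0 kcal/mol computed in the conductor-like model of acetonitrile, and that leaves 0.7 kcal/mol, outside the margin; without the 1.7 kcal/mol of the rule the gap is 2.4 kcal/mol.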